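Notes to self on this rearrangement, starting from what is drawn. The reactant is `[H]/N=[N:8]/C=[C:2](N)\[C:6](N)=N/[H]`. C2 is an alkene carbon that carries an amino group and the amidine carbon C6. C6 itself bears an amino group and an imino group. On the other side, C2 is double-bonded to a methine carbon, and that methine is attached to N8, the inner nitrogen of an azo unit whose outer nitrogen carries a hydrogen. The product is `[H]/N=[C:6](/N)[N:8]([NH-])C=[C:2]=[NH2+]`. There C6 sits on N8, the outer nitrogen is drawn with a negative charge, and the nitrogen on C2 is drawn with a positive charge at the end of a cumulated unit. No hydrogen moves. Two bonds change: C6-N8 forms and C6-C2 breaks. The reacting atoms close a ring of four atoms at the transition state, made of C6, C2, the methine carbon and N8.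

What would one expect from the drawings alone? The forecaster reasoned that C6 could give up electron density toward C2 as its old bond stretches. It reasoned that the amino and imino groups on C6 would stabilise a cationic migrating carbon, and that the rest of the chain would take up the electron pair. The forecaster concluded that C6-C2 should loosen ahead of C6-N8, with C6 sliding across as a cation. The forecaster argued that the migrating group would never become free, so it expected one continuous stage with no intermediate. The forecaster judged that a charge-separated product should lie above the neutral conjugated reactant, so it expected a late transition state. For the barrier, the forecaster thought that a four-membered migration creating separated charges from a neutral molecule should be costly.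

Conventions before any number. On energies, what follows is electronic energy at B3LYP-D3(BJ)/def2-SVP in the gas phase wherever nothing else is named, with each barrier counted from the minimum at the reactant end of the path. On bonding, bond orders are Wiberg bond orders in the IAO basis and charges are IAO charges.

Now along the path, from the reactant end. The thing to look at near the start is where C6 stands relative to its two partners: 1% into the stretch of the path in which the bonds change, the electronic energy at B3LYP-D3(BJ)/def2-SVP in the gas phase stands at 18.5 kcal/mol above the minimum at the reactant end of the path; C6-N8 is 2.30 Å long (bond order 0.05), C6-C2 is 1.54 Å long (0.93).

Next question: where is the top, and how high? The calculation places it as follows: the transition state comes at 64% of the stretch of the path in which the bonds change. The climb to it comes out as a barrier in electronic energy above the minimum at the reactant end of the path at B3LYP-D3(BJ)/def2-SVP in the gas phase that comes to 62.5 kcal/mol. A single-point check on the same geometry gives a barrier in electronic energy above the minimum at the reactant end of the path at ωB97M-V/def2-TZVP//B3LYP-D3(BJ)/def2-SVP in the gas phase that comes to 63.6 kcal/mol. On the height: the blind forecast of 48.0 kcal/mol for the barrier in electronic energy above the minimum at the reactant end of the path at B3LYP-D3(BJ)/def2-SVP in the gas phase lies 14.5 kcal/mol under the calculated value. On the position of the saddle point: the blind forecast that the transition state would be late holds: judged by how far the bond changes have come, the transition state is late.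

How do the two bonds compare at the top? The calculation finds that at the transition state, C6-N8 is further along than C6-C2. On the sequence along the whole path: the blind forecast that C6-C2 would change before C6-N8 along the path stays open: the calculation does not settle it.

Then the product end of the stretch, where the same two distances from C6 are worth checking again: 100% into the stretch of the path in which the bonds change, the electronic energy at B3LYP-D3(BJ)/def2-SVP in the gas phase stands at 52.1 kcal/mol above the minimum at the reactant end of the path; C6-N8 is 1.52 Å long (bond order 0.83), C6-C2 is 2.45 Å long (0.08).

Last thing to note is the shape of the profile between these points: the blind forecast that the path would run in one stage holds: the path has a single stage.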